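What is the barrier of the step `COc1cccc([N:3]([SiH3:6])[C:8](C)=[O:5])c1>>COc1cccc(/[N:3]=[C:8](\C)[O:5][SiH3:6])c1`, and how does the quoted number depend on the kind of energy, the level and the medium?

In the reactant `COc1cccc([N:3]([SiH3:6])[C:8](C)=[O:5])c1`, N3 carries the silyl group with Si6, a meta-methoxyphenyl ring and C8. C8 carries a methyl group and is double-bonded to O5. In the product `COc1cccc(/[N:3]=[C:8](\C)[O:5][SiH3:6])c1`, Si6 is bonded to O5 and N3 is double-bonded to C8. The step drawn here, read from left to right, is a 1,3-shift of a silyl group from nitrogen to oxygen. The Si6-O5 bond forms and the Si6-N3 bond breaks, while N3-C8 rises to a double bond and C8-O5 drops to a single bond.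

The forecaster pictured silicon bridging N3 and O5 at the transition state. It reasoned that silicon would tolerate such a bridge, and that the cost would come from closing the ring and from weakening the conjugation of N3 with the carbonyl group. It also expected the aryl group on N3 to help silicon depart. The forecaster reasoned that a stronger silicon-oxygen bond would favour the product. Lost conjugation should work against it. The forecaster judged that the aryl group would already compete for the lone pair of N3 in the reactant. On balance it expected the product to end below the reactant.

How high is the climb? The level is ωB97M-V/def2-TZVP//B3LYP-D3(BJ)/def2-SVP in the gas phase and the energies are given in electronic energy, unless something else is named; a barrier is counted from the reactant at its lowest located minimum. The calculation gives a 10.4 kcal/mol barrier in electronic energy above the reactant at its lowest located minimum at ωB97M-V/def2-TZVP//B3LYP-D3(BJ)/def2-SVP in the gas phase. The blind forecast of 22.0 kcal/mol for the barrier in electronic energy above the reactant at its lowest located minimum at ωB97M-V/def2-TZVP//B3LYP-D3(BJ)/def2-SVP in the gas phase was 11.6 kcal/mol too high.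

Next comes a 10.4 kcal/mol barrier in electronic energy with zero-point energy above the reactant at its lowest located minimum at ωB97M-V/def2-TZVP//B3LYP-D3(BJ)/def2-SVP in the gas phase. The enthalpy of activation is the enthalpy of the saddle point minus that of the reactant: the electronic energy difference with zero-point and thermal vibrational terms included. Here the saddle point has a 9.9 kcal/mol barrier in enthalpy above the reactant at its lowest located minimum at ωB97M-V/def2-TZVP//B3LYP-D3(BJ)/def2-SVP in the gas phase. Then comes an 11.6 kcal/mol barrier in free energy (harmonic, 1 atm) above the reactant at its lowest located minimum at ωB97M-V/def2-TZVP//B3LYP-D3(BJ)/def2-SVP in the gas phase. A further treatment of the vibrations gives an 11.1 kcal/mol barrier in free energy (low modes after Grimme, 1 atm) above the reactant at its lowest located minimum at ωB97M-V/def2-TZVP//B3LYP-D3(BJ)/def2-SVP in the gas phase. Changing the standard state gives an 11.6 kcal/mol barrier in free energy (harmonic, 1 M) above the reactant at its lowest located minimum at ωB97M-V/def2-TZVP//B3LYP-D3(BJ)/def2-SVP in the gas phase and an 11.1 kcal/mol barrier in free energy (low modes after Grimme, 1 M) above the reactant at its lowest located minimum at ωB97M-V/def2-TZVP//B3LYP-D3(BJ)/def2-SVP in the gas phase.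

The next question concerns the method applied to fixed structures. Keeping the structures of the saddle point and of the minima on both sides as B3LYP-D3(BJ)/def2-SVP gave them, the barrier in electronic energy above the reactant at its lowest located minimum in the gas phase is 12.2 kcal/mol at B3LYP-D3(BJ)/def2-SVP, 10.8 kcal/mol at M06-2X/6-31G(d), 10.9 kcal/mol at M06-2X/def2-TZVP, 10.5 kcal/mol at PBE0-D3(BJ)/def2-SVP and 10.4 kcal/mol at ωB97M-V/def2-TZVP. Three comparisons can be drawn from that list. Set against B3LYP-D3(BJ)/def2-SVP, M06-2X/6-31G(d)//B3LYP-D3(BJ)/def2-SVP lowers the barrier, counted from the reactant at its lowest located minimum, by 1.4 kcal/mol, both in electronic energy in the gas phase; set against B3LYP-D3(BJ)/def2-SVP, M06-2X/def2-TZVP//B3LYP-D3(BJ)/def2-SVP lowers the barrier, counted from the reactant at its lowest located minimum, by 1.3 kcal/mol, both in electronic energy in the gas phase. Likewise, set against B3LYP-D3(BJ)/def2-SVP, PBE0-D3(BJ)/def2-SVP//B3LYP-D3(BJ)/def2-SVP lowers the barrier, counted from the reactant at its lowest located minimum, by 1.7 kcal/mol, both in electronic energy in the gas phase.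

The medium is the last thing to vary. Going from the gas phase to a conductor-like polarizable continuum model of acetonitrile at B3LYP-D3(BJ)/def2-SVP, in electronic energy, moves the barrier, counted from the reactant at its lowest located minimum, by 0.3 kcal/mol, which counts as about the same, and going from the gas phase to the SMD (solvation model based on density) continuum model of acetonitrile at B3LYP-D3(BJ)/def2-SVP, in electronic energy, moves the barrier, counted from the reactant at its lowest located minimum, by 0.5 kcal/mol, which counts as about the same. For the second solvent, going from the gas phase to a conductor-like polarizable continuum model of toluene at B3LYP-D3(BJ)/def2-SVP, in electronic energy, moves the barrier, counted from the reactant at its lowest located minimum, by 0.2 kcal/mol, which counts as about the same, and going from the gas phase to the SMD (solvation model based on density) continuum model of toluene at B3LYP-D3(BJ)/def2-SVP, in electronic energy, moves the barrier, counted from the reactant at its lowest located minimum, by 0.2 kcal/mol, which counts as about the same.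

The step leads to the product. The path closes with a reaction energy in electronic energy between the minima at the two ends of the path at ωB97M-V/def2-TZVP//B3LYP-D3(BJ)/def2-SVP in the gas phase that comes to 1.6 kcal/mol. The calculation also has a reaction energy in electronic energy between the minima at the two ends of the path at B3LYP-D3(BJ)/def2-SVP in the gas phase that comes to 3.1 kcal/mol. The step carries a reaction energy in electronic energy between the separate, relaxed molecules of the two sides at ωB97M-V/def2-TZVP//B3LYP-D3(BJ)/def2-SVP in the gas phase that comes to 1.6 kcal/mol. The blind forecast of -3.0 kcal/mol for the reaction energy in electronic energy between the separate, relaxed molecules of the two sides at ωB97M-V/def2-TZVP//B3LYP-D3(BJ)/def2-SVP in the gas phase was 4.6 kcal/mol too low.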